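Let us put `CC(C)C/[CH:4]=[CH:5]\[O:8][CH2:2]/[CH:1]=[CH:7]/C` on the board and simply read it. O8 sits in the middle, bonded to the vinylic carbon C5 on one side and to the methylene carbon C2 on the other. C5 is double-bonded to C4, and C4 carries an isobutyl group. C2 is attached to C1, C1 is double-bonded to C7, and C7 carries a methyl group. The product is `CC(C)C[C@@H:4]([C@@H:7](C)[CH:1]=[CH2:2])[CH:5]=[O:8]`. Comparing the two drawings, C4-C7 forms and O8-C2 breaks. C5-O8 rises to a double bond and C2-C1 rises to a double bond. C4-C5 drops to a single bond and C1-C7 drops to a single bond. The reacting atoms make a ring of six atoms at the transition state, and its shape is a chair.

What would one say with nothing but these drawings? The forecaster reasoned that a shift of this kind passes through one transition state with no intermediate, so the path should run in one stage. For the height of the climb, the forecaster thought that the cyclic six-electron array would be stabilised while the starting ether should itself be quite stable. It reasoned that the methyl group on C7 would add somewhat to the cost of making the new carbon-carbon bond, and that the isobutyl group on C4 would do little electronically. On sequence, the forecaster argued that the polarised oxygen end would let O8-C2 loosen before C4-C7 develops, so the breaking bond should go ahead. On position, the forecaster judged that the release of energy would be moderate and that both bond changes should be partly advanced, so the transition state was expected to be central.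

Now we walk the path. Two conventions before any number: energies are given in electronic energy at B3LYP-D3(BJ)/def2-SVP in the gas phase, unless something else is named, and a barrier is counted from the minimum at the reactant end of the path, and by bond order is meant the Wiberg bond order in the IAO basis.

We begin near the reactant end and look at the two ends of the chain, C4 and C7, and at the ether linkage: at 4% of the stretch of the path in which the bonds change the electronic energy at B3LYP-D3(BJ)/def2-SVP in the gas phase is 12.9 kcal/mol above the minimum at the reactant end of the path, with C4-C7 at 2.71 Å (bond order 0.04), O8-C2 at 1.52 Å (0.85).

Next we want the top of the profile. The calculation places there a barrier of 25.9 kcal/mol in electronic energy above the minimum at the reactant end of the path at B3LYP-D3(BJ)/def2-SVP in the gas phase. On the same geometries, the second treatment gives a barrier of 31.8 kcal/mol in electronic energy above the minimum at the reactant end of the path at ωB97M-V/def2-TZVP//B3LYP-D3(BJ)/def2-SVP in the gas phase. As for the height, the blind forecast of 28.0 kcal/mol for the barrier in electronic energy above the minimum at the reactant end of the path at B3LYP-D3(BJ)/def2-SVP in the gas phase lies 2.1 kcal/mol over the calculated value.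

Where along the bond changes does that summit stand? The blind forecast that the transition state would be central holds: judged by how far the bond changes have come, the transition state is central.

Just beyond the summit we look again at the same two contacts and their bond orders: at 49% of the stretch of the path in which the bonds change the electronic energy at B3LYP-D3(BJ)/def2-SVP in the gas phase is 24.8 kcal/mol above the minimum at the reactant end of the path, with C4-C7 at 2.32 Å (bond order 0.39), O8-C2 at 2.11 Å (0.26).

Which of the two bonds is the one that moves ahead? Turning to the sequence: the blind forecast that O8-C2 would change before C4-C7 along the path holds: along the path C4-C7 lags behind O8-C2.

What remains is the overall form of the profile from one end to the other. The forecast that the path would run in one stage holds: the path has a single stage.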